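`C[Si:3](C)(C)[CH2:4][C:7](c1ccccc1Cl)=[O:5]`

Take the bonds Si3-O5 and Si3-C4 in this reaction: `C[Si:3](C)(C)[CH2:4][C:7](c1ccccc1Cl)=[O:5]>>C[Si:3](C)(C)[O:5][C:7](c1ccccc1Cl)=[CH2:4]`. As drawn, from left to right, this step is a 1,3-shift of a silyl group from carbon to oxygen. Which of the two has to be made, and which has to be broken? Si3-O5 is the new bond, absent on the left, and Si3-C4 is lost. What do you have on the left? A ketone: C7 is double-bonded to O5 and also carries an aromatic ring and the methylene carbon C4. Where is the silicon? Si3 stands on C4 and carries three methyl groups, which makes it a trimethylsilyl group. And the chlorine? It sits on the ring carbon next to the one bearing C7. What do you have on the right? A silyl enol ether, in which O5 links Si3 to C7. What happens between C4, C7 and O5? C4-C7 rises to a double bond, and C7-O5 drops to a single bond. C4 is now a terminal methylene carbon, with two hydrogens and C7 as its partners. A reaction energy is the difference between the reactant and the product, each at its lowest located minimum; electronic energies in the gas phase are used throughout; both levels are run on one set of geometries, from B3LYP-D3(BJ)/def2-SVP. This step's reaction energy is -13.2 kcal/mol at M06-2X/def2-TZVP and -10.6 kcal/mol at ωB97M-V/def2-TZVP; that is a shift of +2.6 kcal/mol. Among the 203 steps counted for this class, shifts run from +2.5 kcal/mol to +3.4 kcal/mol in eight cases of ten, with a median of +2.9 kcal/mol; this step is among those counted and lies inside that span. Given a further step of the class, the reaction energy at ωB97M-V/def2-TZVP is estimated as the one at M06-2X/def2-TZVP plus 2.9 kcal/mol, usually to within 0.5 kcal/mol, as far as that span reaches from the median; the margin is on the shift between the two levels alone, not on how accurate either level is. For this step the rule yields -13.2 kcal/mol plus 2.9 kcal/mol, that is -10.3 kcal/mol; the value computed at ωB97M-V/def2-TZVP is -10.6 kcal/mol, a gap of 0.3 kcal/mol, inside the margin.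

How often such an estimate holds was counted on some computed cases of the class; for further cases it may hold less often.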